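I start from the drawing: `CO[C:2]1=[CH:8][C@@H:6]2[C:4](=O)[O:1][C@H:7]1[C:9](C)=[C:10]2SC>>CO[c:2]1[cH:8][cH:6][c:10](SC)[c:9](C)[cH:7]1.O=[C:4]=[O:1]`. C7 carries the ring oxygen O1. Its two carbon neighbours are C2, with the methoxy group, and C9, with the methyl group. C6 carries the carbonyl carbon C4. Its neighbour C10 holds the methylthio group, and its other neighbour C8 holds only a hydrogen. C2 and C8 share a double bond, and so do C9 and C10. C6 and C7 each hold one hydrogen and are joined by three bridges of two atoms each.

Now I commit to what has to change. C6-C4 breaks and C7-O1 breaks. The bridge of C4 and O1 leaves as carbon dioxide. The remaining ring atoms stay behind as a benzene ring that bears all three groups.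

The step drawn here, read from left to right, is a retro-Diels-Alder loss of carbon dioxide from the bicyclic adduct of a 2-pyrone and an alkyne.

How much should that pay, and how hard should it be? The forecaster reasoned that the two broken bonds would be repaid by a new benzene ring and a linear carbon dioxide. It argued that the carbonyl of carbon dioxide would be stronger than a lactone carbonyl. The forecaster concluded that the step would run strongly downhill even on the electronic surface. The forecaster pictured a saddle point already well along toward the benzene ring. It thought that this would moderate the barrier. It reasoned that the methoxy group and the methylthio group would help a little.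

I need energies now. What follows is electronic energy at ωB97M-V/def2-TZVP on geometries from B3LYP-D3(BJ)/def2-SVP in the gas phase wherever nothing else is named, with each barrier counted from the reactant at its lowest located minimum. I write down a barrier in electronic energy above the reactant at its lowest located minimum at ωB97M-V/def2-TZVP//B3LYP-D3(BJ)/def2-SVP in the gas phase that comes to 20.3 kcal/mol. The blind forecast of 26.0 kcal/mol for the barrier in electronic energy above the reactant at its lowest located minimum at ωB97M-V/def2-TZVP//B3LYP-D3(BJ)/def2-SVP in the gas phase came out 5.7 kcal/mol too high.

Where does the count begin? The reactant is one molecule, so there are no partners to pull apart. I count from the molecule itself. A second starting point carries a barrier in electronic energy above the minimum at the reactant end of the path at ωB97M-V/def2-TZVP//B3LYP-D3(BJ)/def2-SVP in the gas phase that comes to 20.4 kcal/mol.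

Next I keep the geometries and change the level. On the geometries optimised at B3LYP-D3(BJ)/def2-SVP, the saddle point's and those of the minima on both sides, the barrier in electronic energy above the reactant at its lowest located minimum in the gas phase comes to 15.1 kcal/mol at B3LYP-D3(BJ)/def2-SVP, 15.4 kcal/mol at B3LYP/6-31G(d), 13.4 kcal/mol at B3LYP-D3(BJ)/def2-TZVP, 20.6 kcal/mol at M06-2X/def2-TZVP and 20.3 kcal/mol at ωB97M-V/def2-TZVP. I take the comparisons one at a time, each against the geometry's own level. Going from B3LYP-D3(BJ)/def2-SVP to B3LYP/6-31G(d)//B3LYP-D3(BJ)/def2-SVP, in electronic energy in the gas phase, moves the barrier, counted from the reactant at its lowest located minimum, by 0.3 kcal/mol, which counts as about the same. The next comparison keeps the functional and the geometry. Going from B3LYP-D3(BJ)/def2-SVP to B3LYP-D3(BJ)/def2-TZVP//B3LYP-D3(BJ)/def2-SVP, in electronic energy in the gas phase, lowers the barrier, counted from the reactant at its lowest located minimum, by 1.7 kcal/mol. The last comparison changes the functional. Going from B3LYP-D3(BJ)/def2-SVP to M06-2X/def2-TZVP//B3LYP-D3(BJ)/def2-SVP, in electronic energy in the gas phase, raises the barrier, counted from the reactant at its lowest located minimum, by 5.5 kcal/mol.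

That leaves the place where the step leads. I start with a reaction energy of -49.5 kcal/mol in electronic energy between the minima at the two ends of the path at B3LYP-D3(BJ)/def2-SVP in the gas phase. I then note a reaction energy of -43.6 kcal/mol in electronic energy between the minima at the two ends of the path at ωB97M-V/def2-TZVP//B3LYP-D3(BJ)/def2-SVP in the gas phase. The calculation ends on a reaction energy of -38.9 kcal/mol in electronic energy between the separate, relaxed molecules of the two sides at ωB97M-V/def2-TZVP//B3LYP-D3(BJ)/def2-SVP in the gas phase. The blind forecast of -55.0 kcal/mol for the reaction energy in electronic energy between the separate, relaxed molecules of the two sides at ωB97M-V/def2-TZVP//B3LYP-D3(BJ)/def2-SVP in the gas phase came out 16.1 kcal/mol too low.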